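Look at what sits on the reacting atoms in `C=[C:2](C[N:7]=[C:9](C)C)[OH:1]>>C=[C:2]1C[N:7]1[C:9](C)(C)[OH:1]`: C2 is an enol carbon, carrying the hydroxyl oxygen O1, a terminal methylene on its double bond and a methylene link that runs to N7, and N7 is an imine nitrogen, double-bonded to C9, which carries two methyl groups. The class of this step gathers steps that start from one molecule, drawn from a public data set and recomputed alike, in each of which, as here, a carbon-nitrogen bond forms, a carbon-oxygen bond forms, a carbon-oxygen bond breaks and a carbon-nitrogen double bond becomes a single bond. Of a structure only the changing bonds, and which of them have an atom in common, decide on membership; 9 non-hydrogen atoms is the largest member's size. Four bonds change, all among the labelled atoms C2, O1, N7 and C9. C2-O1 breaks and C9-O1 forms: the hydroxyl oxygen passes from the enol carbon to the imine carbon. C2-N7 forms, joining the enol carbon to the nitrogen, and C9-N7 drops to a single bond. At the saddle point the reacting atoms form a ring of four atoms, with C2, O1, C9 and N7 as its corners. New in the product `C=[C:2]1C[N:7]1[C:9](C)(C)[OH:1]` is a ring of three atoms, made of C2, N7 and the methylene link between them; C2 bears the terminal methylene outside that ring, N7 bears C9 as its third carbon, and C9 bears a hydroxyl group beside its two methyl groups. On geometries from B3LYP-D3(BJ)/def2-SVP throughout: electronic energies in the gas phase, with barriers from the minimum at the reactant end of the path. The barrier of this step: 92.0 kcal/mol at B3LYP/def2-SVP; 90.7 kcal/mol at B3LYP-D3(BJ)/def2-SVP; the move, -1.3 kcal/mol. Eight of ten of the 74 steps of its class computed alike show a move between -1.6 kcal/mol and +0.2 kcal/mol, with a median of -0.4 kcal/mol: this step lies inside that span. The class's median move is small, -0.4 kcal/mol, so it is the allowance that counts; for a next step of this class computed alike, add the class's median to its barrier at B3LYP/def2-SVP and allow 1.2 kcal/mol either way for the barrier at B3LYP-D3(BJ)/def2-SVP: of the steps counted, eight of ten or more bear that out. 1.3 kcal/mol is this step's miss with nothing added, 0.9 kcal/mol its miss with the median added (92.0 kcal/mol gives 91.6 kcal/mol, against 90.7 kcal/mol at B3LYP-D3(BJ)/def2-SVP); the second is within the allowance. This step is itself among the 74 steps counted.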